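`CCC/[CH:6]=[S+:4]/[O-:2].FC(F)(F)[C:7]#[CH:3]`

How far along its path does the saddle point of this step lie, and where does that place the step among the others of its class?

The bonds change in a ring of five reacting atoms at the saddle point, C6, S4, O2, C3 and C7, and the reaction as drawn is `CCC/[CH:6]=[S+:4]/[O-:2].FC(F)(F)[C:7]#[CH:3]>>CCC[C@@H:6]1[S:4][O:2][CH:3]=[C:7]1C(F)(F)F`. As drawn, from left to right, this step is a 1,3-dipolar cycloaddition of a sulfine (a thiocarbonyl oxide) to an alkyne.

The sulfine is `CCC/[CH:6]=[S+:4]/[O-:2]`. Its carbon C6 carries one hydrogen and a propyl group and is doubly bonded to S4. S4 carries O2, and the drawing puts a formal positive charge on S4 and a formal negative charge on O2. The reacting part of this molecule is an open chain of three atoms, with C6 at one end and O2 at the other.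

The alkyne is `FC(F)(F)[C:7]#[CH:3]`. C7 and C3 are joined by a triple bond. C3 is the terminal carbon and carries one hydrogen, while C7 carries the trifluoromethyl group.

Two bonds form, one at each end of the chain. C6-C7 forms, joining the carbon with the propyl group to the carbon with the trifluoromethyl group. O2-C3 forms, joining the oxygen to the alkyne carbon with the hydrogen. C6-S4 drops to a single bond, and C7-C3 drops to a double bond. S4-O2 is drawn as a single bond on both sides of the reaction.

The product is `CCC[C@@H:6]1[S:4][O:2][CH:3]=[C:7]1C(F)(F)F`, a five-membered ring that runs C6, S4, O2, C3, C7 and back to C6. It is drawn with no formal charges. C6 is now a stereocentre, bearing its hydrogen, the propyl group, S4 and C7. C7 bears the trifluoromethyl group and is doubly bonded to C3, which bears its hydrogen and O2. The propyl group and the trifluoromethyl group therefore stand on neighbouring ring atoms, and the sulfur and oxygen atoms stand next to each other in the ring.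

How far a bond has come means the share that it has made of its change in Wiberg bond order between the path's two ends; energies are electronic, at B3LYP-D3(BJ)/def2-SVP, in the gas phase, counted from the complex of the two partners. 14.4 kcal/mol is the barrier, -64.1 kcal/mol the reaction energy. At the saddle point C6-C7 measures 2.34 Å (bond order 0.28) and O2-C3 measures 2.02 Å (bond order 0.36). The 405 steps of its class, computed alike, have a median of 30% for how far the two forming bonds have come at the saddle point, and eight of ten lie between 28% and 31%; here it is 29% on the mean: this step lies at the lower edge of that span, within a point of its end. Up to a reaction energy of -57.5 kcal/mol, their median, these steps make up the more downhill half, with saddle points at a median of 29%; the other half at 30%: within a point of each other: in this class the two halves do not part; this step is of the more downhill half. Three classes computed alike, in the order of their median reaction energies, each with that median and with the median of how far the bonds have come at its saddle points: this step's own class, 405 steps: -57.5 kcal/mol, 30%; 54 steps of the kind a ring closure of an alpha-diazoimine to a 1,2,3-triazole: -22.4 kcal/mol, 20%; 158 steps of the kind a loss of carbon monoxide from a furan-2,3-dione to an alpha-oxoketene: +18.8 kcal/mol, 69%. Eight of ten or more of the steps of this step's class keep within 2 points of its median; allow for as much on a next step of the class. Oxidised sulfur needs a larger basis than def2-SVP. On the same geometries the more reliable ωB97M-V/def2-TZVP gives this step a barrier of 21.8 kcal/mol and a reaction energy of -53.4 kcal/mol. At ωB97M-V/def2-TZVP the median reaction energy for this step's class would be about -50 kcal/mol in place of -57.5 kcal/mol.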